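`[Pd:4]<-1([c:5]2ccc(/C=C/C(/C=C/c3ccc(c(c3)OC)O)=O)cc2F)(<-[P:6](C2CCCCC2)(C2CCCCC2)C2CCCCC2)(<-[CH:2](C(OC)=O)=[CH2:3]1)[Br:1]`

Next to the metal we have an aryl ring held through C5, the alkene of a methyl acrylate held through C2 and C3, and other ligands alongside: `[Pd:4]<-1([c:5]2ccc(/C=C/C(/C=C/c3ccc(c(c3)OC)O)=O)cc2F)(<-[P:6](C2CCCCC2)(C2CCCCC2)C2CCCCC2)(<-[CH:2](C(OC)=O)=[CH2:3]1)[Br:1]>>[Pd:4]<-12(<-[P:6](C3CCCCC3)(C3CCCCC3)C3CCCCC3)(<-[c:5]3([cH]1cc(cc3F)/C=C/C(=O)/C=C/c1ccc(O)c(c1)OC)[CH2:3][C@H:2]2C(OC)=O)[Br:1]`. At the start Pd4 carries tricyclohexylphosphine and bromide. On the aryl ring we read a fluorine beside C5 and, para to C5, a dienone chain that ends in a phenol ring bearing a methoxy group. The step is the shift of an aryl carbon from palladium to a bound alkene. In the drawing C5-C3 forms while Pd4-C3 breaks and Pd4-C5 loosens. The source of the energies and geometries is a neural network potential, OrbMol v2. The alkene starts in the plane of the other ligands, so no turn from an upright form is in the barrier.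

The forecaster was given the structures, the type of step, the method and a remark on the start, and no number. The forecaster read a square planar metal, with C5 opposite the bromide and the alkene opposite the phosphine, and pictured a compact saddle point reached with little turning. A neutral metal held by a good donor phosphine and a bromide seemed less electrophilic than a cationic one, which suggested a moderate barrier and not a very low one. The ester made the alkene a good acceptor and polarised it, and the aryl group seemed ready to move to the unsubstituted end, C3, while the metal stayed on C2. The electron-poor ring seemed a slightly reluctant traveller, though the forecaster gave this little weight, and the phosphine seemed to push the groups together a little. The forecaster judged the step clearly downhill, with a strong carbon-carbon sigma bond replacing a metal-aryl bond and the alkene pi bond, but reasoned that the vacant site of the product, filled only weakly by side-on contact with the ring, limited the gain. At the transition state the forecaster pictured an early-to-middle forming bond and only a little stretching at the metal, with the ipso carbon bridging both partners.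

Now we put the calculation on the board. How far does the aryl carbon travel to reach C3? C5-C3 passes from 2.68 Å through 1.99 Å at the saddle point to 1.52 Å. The guess for C5-C3 in the transition state, 2.02 Å, came out 0.03 Å too long. What happens at the metal end of that carbon? Pd4-C5 is 2.02 Å in the first minimum and 2.11 Å at the saddle. The guess for Pd4-C5 at the saddle, 2.08 Å, lay 0.03 Å too short. And what of the carbon that the metal lets go? Pd4-C3 moves from 2.41 Å in the first minimum to 2.36 Å at the transition state and to 2.69 Å in the second minimum. What does the ester-bearing carbon do? Pd4-C2 is 2.13 Å in the transition state and 2.04 Å in the second minimum. What becomes of the alkene itself? In the first minimum C2-C3 is 1.35 Å, at the saddle point 1.42 Å, in the second minimum 1.52 Å. Where do the other ligands go? Pd4-P6 is 2.30 Å in the first minimum, 2.36 Å at the transition state and 2.44 Å in the second minimum, and in the first minimum Pd4-Br1 is 2.52 Å, at the saddle point 2.48 Å, in the second minimum 2.45 Å. At the end the ring that moved is held side-on by Pd4, through C5 and a neighbouring carbon, drawn as two arrows. On Pd4, C5 lies opposite Br1 at the start and C2 opposite P6 at the end; forms with the ligands rearranged were not computed.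

OrbMol v2 aims to copy ωB97M-V/def2-TZVPD, and a small network trained at that level on like steps corrected its electronic energies. Now the energies go up beside the distances. Numbers mean gas-phase electronic energy, measured from the starting form, save where noted. What does the step cost? We write a climb of 12.0 kcal/mol in electronic energy to the saddle point and a free energy barrier of 12.0 kcal/mol at 298 K and one atmosphere (low modes treated after Grimme). The path began from a single initial conformer. The guess for the barrier in electronic energy, 15.0 kcal/mol, came out 3.0 kcal/mol too high. The correction enters the electronic energy only, and the thermal terms are the potential's own. The second minimum sits 10.8 kcal/mol below the first in electronic energy, and in free energy at 298 K the end lies at -10.4 kcal/mol against the start. The forecast of -14.0 kcal/mol for the end minus the start in electronic energy ended up 3.2 kcal/mol too low.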